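A: Let us begin with the groups next to the iron in this step: `c1cc(-c2cc3c(s2)C2(CCCCC2)CC[C:6]3=[O:2])ccn1.[FeH2:5]<-1<-2(<-[P:1](CC[NH:9]2CC[P:8]1(C)C)(C)C)<-[C-]#[O+]>>[FeH+:5]<-1<-2(<-[NH:9](CC[P:1]1(C)C)CC[P:8]2(C)C)<-[C-]#[O+].c1cc(-c2cc3c(s2)C2(CCCCC2)CC[C@H:6]3[O-:2])ccn1`

B: In the starting complex Fe5 bears carbon monoxide and an amine pincer with two dimethylphosphino arms. The arms carry P1 and P8, the amine nitrogen is N9, and Fe5 also holds the hydrides H5a and H5b. The partner is a ketone, with C6 bonded to O2 in a ring fused to a thiophene; that thiophene carries a pyridine, and the ketone ring carries a spiro cyclohexane.

A: What kind of step is this?

B: The step is a hydride transfer from iron to a carbonyl carbon, which gives an ion pair.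

A: Which atoms are involved?

B: As drawn, C6-H5a forms, and Fe5-H5a breaks. The two drawn molecules make up a single complex at the start.

A: And the hydrogen on the amine?

B: H9 stays on N9, and at the end it holds O2 in an ion pair, and its own move was not followed.

A: How was the step computed?

B: Behind the energies and coordinates stands OrbMol v2 (a neural network potential). All three points were computed with paired spins, as a singlet.

A: The forecaster had the structures, the type of step, the method and a remark on the start, but no number. The forecaster reasoned that H5a and H5b, sitting opposite each other on Fe5, weakened each other's hold, which left H5a very hydridic and ready to depart. It judged that the carbon monoxide withdrew some density while the phosphine arms and the amine kept the iron a good donor. It thought that H9 could hydrogen bond to O2 as charge built there, and that this bifunctional arrangement lowered the barrier markedly. It weighed the thiophene, which donated toward C6 and slightly reduced its electrophilicity, against the remote electron-poor pyridine, which helped spread the new negative charge, and it gave the spiro ring little hindrance. It reckoned that separating charge was costly in the gas phase, yet here the ions stayed in contact, with the alkoxide held by H9 and by attraction to the iron cation, whose open site H5b stabilised, and it took the step as about thermoneutral, perhaps slightly uphill. Finally it pictured a saddle point fairly early to central, with Fe5-H5a stretched and C6-H5a still long.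

B: Now for the calculation. OrbMol v2 was fitted to ωB97M-V/def2-TZVPD, and a small network taught at that level on like steps corrected the electronic energies.

A: What is the scale for the energies?

B: Counting starts at the starting form, in gas-phase electronic energy. The step climbs over a barrier that comes to 8.6 kcal/mol. A single arrangement and conformer of the partners was followed, and a lower one is not ruled out.

A: How did the forecast of that barrier fare?

B: The guess for the barrier, 9.0 kcal/mol, proved 0.4 kcal/mol too high.

A: What does the saddle point look like around the moving hydrogen?

B: At the saddle point C6-H5a is 1.54 Å. For C6-H5a in the transition structure the guess stood at 1.62 Å, 0.08 Å too long. Fe5-H5a comes to 1.64 Å in the transition structure. On Fe5-H5a in the transition structure the forecaster offered 1.72 Å, which is 0.08 Å too long.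

A: And around the oxygen?

B: O2···H9 is 1.99 Å in the transition state. N9-H9 is 1.02 Å at the saddle. O2-C6 measures 1.26 Å in the transition structure.

A: What about the iron's other ligands there?

B: At the transition state Fe5-H5b reads 1.54 Å. At the transition state Fe5-P1 measures 2.18 Å. At the saddle point Fe5-P8 reads 2.18 Å.

A: Where does the step finish?

B: The second minimum sits 7.0 kcal/mol above the first. The forecast of 2.0 kcal/mol for end minus start proved 5.0 kcal/mol too low. That leaves an activation barrier of 1.6 kcal/mol for the way back.

A: How much weight can that carry?

B: One barrier of the step, forward or back, is near the method's error. Electronic energies contain no zero-point energy, and a hydrogen moves in this step.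

A: What remains of the iron contact after the step?

B: At the end H5a still bridges to Fe5, a contact that is not drawn. No bond lengths are given for the start and the end, as too few were checked.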